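Note to self: start from the drawing, every time.

The sulfide `C1CC[S:2]CC1` is a saturated ring of six atoms, five carbons and one sulfur. S2 has two ring methylene carbons as its only neighbours. In `[Cl:9][CH2:1]C1CC1`, C1 is a methylene carbon with Cl9 on one side and a cyclopropyl ring on the other. The reaction as drawn is `C1CC[S:2]CC1.C1CC1[CH2:1][Cl:9]>>C1CC[S+:2]([CH2:1]C2CC2)CC1.[Cl-:9]`. The new bond is S2-C1, and C1-Cl9 breaks. Two neutral molecules go in, and a cation and a chloride anion come out.

As drawn, from left to right, this step is a bimolecular alkylation of a sulfide by an alkyl halide to a sulfonium salt.

From the structures one would expect S2 to attack C1 from the side opposite Cl9. The cyclopropyl ring on C1 should leave that approach open. The forecaster reasoned that this ring could donate electron density toward a positive charge developing on C1, which should ease the step relative to a plain primary alkyl chloride. The forecaster judged the sulfur a competent nucleophile and chloride a good enough leaving group. The barrier should then sit somewhat under that of an unactivated primary alkyl halide with a sulfide. For the far end, the forecaster thought the continuum would stabilise the ions incompletely. It judged the new bond to sulfur weak next to the carbon-chlorine bond. It reasoned that a continuum solvates chloride poorly, so the step should end uphill.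

So how high is the saddle point? Energies are given in electronic energy at ωB97M-V/def2-TZVP//B3LYP-D3(BJ)/ma-def2-SVP (with p functions on hydrogen) in a conductor-like polarizable continuum model of acetonitrile, unless something else is named, and a barrier is counted from the separated molecules; the geometries were optimised in that medium too. The calculation gives a 19.6 kcal/mol barrier in electronic energy above the separated molecules at ωB97M-V/def2-TZVP//B3LYP-D3(BJ)/ma-def2-SVP (with p functions on hydrogen) in a conductor-like polarizable continuum model of acetonitrile. The blind forecast of 22.0 kcal/mol for the barrier in electronic energy above the separated molecules at ωB97M-V/def2-TZVP//B3LYP-D3(BJ)/ma-def2-SVP (with p functions on hydrogen) in a conductor-like polarizable continuum model of acetonitrile came out 2.4 kcal/mol too high.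

That count starts from two molecules apart. The minimum at the reactant end of the path, the complex of the two partners, is another place to start. Recounted from there, the saddle point stands at a 22.4 kcal/mol barrier in electronic energy above the complex of the two partners at ωB97M-V/def2-TZVP//B3LYP-D3(BJ)/ma-def2-SVP (with p functions on hydrogen) in a conductor-like polarizable continuum model of acetonitrile.

The distance between the two zeros can also be read with the method of the geometries. Counted from the complex of the two partners the barrier in electronic energy at B3LYP-D3(BJ)/ma-def2-SVP (with p functions on hydrogen) in a conductor-like polarizable continuum model of acetonitrile is 3.7 kcal/mol higher than counted from the separated molecules. One caution: in a basis of this size each partner borrows the other's basis functions once the two are close, which lowers the complex and the transition state by a few kcal/mol against the separated molecules (basis-set superposition).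

Next question: what happens when the structures stay put and only the method changes?

The barrier in electronic energy above the separated molecules in a conductor-like polarizable continuum model of acetonitrile, always with the saddle point and the minima on both sides as optimised at B3LYP-D3(BJ)/ma-def2-SVP (with p functions on hydrogen), comes to 9.7 kcal/mol at B3LYP-D3(BJ)/ma-def2-SVP (with p functions on hydrogen), 12.6 kcal/mol at B3LYP-D3(BJ)/def2-TZVP, 17.3 kcal/mol at PBE0-D3(BJ)/def2-TZVP and 19.6 kcal/mol at ωB97M-V/def2-TZVP.

Last on the barrier comes the medium, again on unchanged structures. Going from the gas phase to a conductor-like polarizable continuum model of dichloromethane at B3LYP-D3(BJ)/ma-def2-SVP (with p functions on hydrogen), both on the geometries optimised in a conductor-like polarizable continuum model of acetonitrile, in electronic energy, lowers the barrier, counted from the separated molecules, by 10.5 kcal/mol. Next, going from the gas phase to a conductor-like polarizable continuum model of acetonitrile at B3LYP-D3(BJ)/ma-def2-SVP (with p functions on hydrogen), both on the geometries optimised in a conductor-like polarizable continuum model of acetonitrile, in electronic energy, lowers the barrier, counted from the separated molecules, by 11.8 kcal/mol. And finally, going from the gas phase to a conductor-like polarizable continuum model of water at B3LYP-D3(BJ)/ma-def2-SVP (with p functions on hydrogen), both on the geometries optimised in a conductor-like polarizable continuum model of acetonitrile, in electronic energy, lowers the barrier, counted from the separated molecules, by 12.1 kcal/mol.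

Where does the step lead? The calculation finds a -2.0 kcal/mol reaction energy in electronic energy between the separate, relaxed molecules of the two sides at ωB97M-V/def2-TZVP//B3LYP-D3(BJ)/ma-def2-SVP (with p functions on hydrogen) in a conductor-like polarizable continuum model of acetonitrile. The blind forecast of 8.0 kcal/mol for the reaction energy in electronic energy between the separate, relaxed molecules of the two sides at ωB97M-V/def2-TZVP//B3LYP-D3(BJ)/ma-def2-SVP (with p functions on hydrogen) in a conductor-like polarizable continuum model of acetonitrile came out 10.0 kcal/mol too high. The path carries a -6.9 kcal/mol reaction energy in electronic energy between the minima at the two ends of the path at ωB97M-V/def2-TZVP//B3LYP-D3(BJ)/ma-def2-SVP (with p functions on hydrogen) in a conductor-like polarizable continuum model of acetonitrile. The step also has a -10.3 kcal/mol reaction energy in electronic energy between the minima at the two ends of the path at B3LYP-D3(BJ)/ma-def2-SVP (with p functions on hydrogen) in a conductor-like polarizable continuum model of acetonitrile.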